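`[Au+:6]<-1(<-[C:5]2N(C)C(C)=C(C)N2C)<-[C:2](#[C:7]1C)c1c(c(c(c(O)c(c1)-c1cccc(c1O)O)=O)[OH:3])[OH:4]`

A: The organic partner is an aryl alkyne, and it sits on Au6 through both C2 and C7: `[Au+:6]<-1(<-[C:5]2N(C)C(C)=C(C)N2C)<-[C:2](#[C:7]1C)c1c(c(c(c(O)c(c1)-c1cccc(c1O)O)=O)[OH:3])[OH:4]>>[Au:6]([c:2]1[c:7](C)[oH+:4]c2c1cc(-c1c(O)c(ccc1)O)c(c(c2[OH:3])=O)O)<-[C:5]1N(C)C(C)=C(C)N1C`.

B: Both energies and geometries were taken from a neural network potential, OrbMol v2.

A: C7 carries a methyl group, and C2 carries a ring carbon whose neighbour holds the hydroxyl O4-H4. The carbon beside that one holds the hydroxyl O3, and further round the ring sit a carbonyl, another hydroxyl and a phenyl group with hydroxyl groups of its own. At the start Au6 holds a tetramethyl imidazolylidene carbene.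

B: And the event itself?

A: What happens here is the attack of an ortho heteroatom on an aryl alkyne bound to gold. By the drawing, C7-O4 forms while Au6-C7 breaks. The complex carries one positive charge in all, and the counterion was left out. The drawn end is a tropone-fused furan oxonium cation: O4 still holds H4, C7 keeps its methyl group, and Au6 stays on C2 and C5.

B: How far does Au6 part from C7, and what happens at C2?

A: In the reactant form Au6-C7 is 2.25 Å, at the transition state 2.93 Å, in the product form 3.02 Å. In the reactant form Au6-C2 is 2.22 Å, at the transition state 2.07 Å, in the product form 2.06 Å. The angle Au6-C2-C7 goes from 76° in the reactant form to 120° at the saddle point and to 126° in the product form.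

B: And the new link, with the alkyne carbons beside it?

A: C7-O4 is 1.84 Å in the transition structure and 1.56 Å in the product form. C2-C7 is 1.23 Å in the reactant form, 1.29 Å at the saddle point and 1.32 Å in the product form.

B: What happens at the carbene carbon C5?

A: The angle C5-Au6-C2 is 177° both at the transition state and in the product form.

B: How far does H4 stand from O3?

A: In the reactant form H4···O3 is 2.0 Å, at the transition state 2.2 Å, in the product form 2.4 Å.

B: What stands behind the energies?

A: OrbMol v2 imitates ωB97M-V/def2-TZVPD; a small network taught at that level on like steps corrected its electronic energies.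

B: Where do you count from?

A: The measure is gas-phase electronic energy, from the starting form. The path passes through a saddle point 19.7 kcal/mol above the start. The barrier belongs to a single starting conformer.

B: And the end of the path?

A: Counted from the start, the final form is 17.9 kcal/mol higher. The product form has a barrier of 1.8 kcal/mol for the way back. Counting zero-point energy, less than one kcal/mol is left of the reverse barrier. In one direction, forward or back, the barrier is near the method's error.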